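`[Pd+:3](<-[P:5](c1ccccc1)(c1ccccc1)c1ccccc1)(<-[OH:1][B-:6]([c:4]1ccc(F)cc1)(O)O)[c:2]1cncc(OC(c2c3c([nH]cc3)ccc2)=O)c1C`

Two aryl groups meet in this coupling step. The pyridine ring sits on Pd3 through C2, with a methyl group on the neighbouring ring carbon and, next along the ring, an ester oxygen whose carbonyl leads to an indole. The fluorophenyl ring sits on B6 through C4. Here is the step: `[Pd+:3](<-[P:5](c1ccccc1)(c1ccccc1)c1ccccc1)(<-[OH:1][B-:6]([c:4]1ccc(F)cc1)(O)O)[c:2]1cncc(OC(c2c3c([nH]cc3)ccc2)=O)c1C>>[Pd:3](<-[P:5](c1ccccc1)(c1ccccc1)c1ccccc1)([c:4]1ccc(F)cc1)(<-[OH:1][B:6](O)O)[c:2]1cncc(c1C)OC(=O)c1c2c([nH]cc2)ccc1`

The step is the transmetalation of an aryl boronate to palladium. Besides C2, Pd3 holds P5 and O1, each giving both electrons to the metal. P5 belongs to triphenylphosphine. O1 is a hydroxyl oxygen on B6, which also carries a pair of other hydroxyl groups, and in the end form O1 still sits on both Pd3 and B6. The ester and the indole look the same on both sides of the arrow. The neural network potential OrbMol v2 provided both energies and geometries.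

The drawing leaves several things open. Which bonds change? C4 leaves B6 for Pd3. Does C4 stand apart from the metal before the transfer begins? C4 already touches Pd3 at the start, though the drawing shows no bond between the two. How far along is the transfer at the top of the path? At the saddle point Pd3-C4 is 2.13 Å; it is 2.33 Å at the start and 2.04 Å at the end. C4-B6 is 1.65 Å at the start and 2.02 Å at the transition state. What happens at boron itself? The sum of the three oxygen-boron-oxygen angles at B6 moves from 329° through 344° at the transition state to 360°. Do the other groups on the metal hold still meanwhile? Pd3-C2 is 1.99 Å at the start, 1.99 Å in the transition state and 1.98 Å at the end. At the start Pd3-O1 is 2.13 Å, at the transition state 2.16 Å. Pd3-P5 reads 2.30 Å in the transition state, against 2.24 Å at the start and 2.38 Å at the end. How are the groups set round the metal? Around Pd3, C4 faces P5 and O1 faces C2 in the transition state. The angle P5-Pd3-C4 runs from 177° in the transition state to 177° at the end.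

One word on the numbers here and below. The potential aims to copy ωB97M-V/def2-TZVPD. What does the crossing cost, and where does it land? Barriers count from the starting form, as gas-phase electronic energy. The path runs through a saddle point 11.0 kcal/mol above the start. The path began from one initial conformer. The second minimum sits 10.6 kcal/mol below the first. The end form then faces 21.6 kcal/mol for the reverse step. No further arrangement of the groups round palladium was computed.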